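Let us start with what is drawn. In `FC(F)(F)[C:1]([CH:7]=[CH2:8])=[O:6]` a trifluoromethyl group sits on the carbonyl carbon C1, and a vinyl group, C7 and C8, sits on its other side. In `C1CO[CH:3]=[CH:2]C1` the ring oxygen is attached directly to C3, and C2 is the other alkene carbon. We write C8-C2 as a new bond and O6-C3 as a new bond, and the product is `FC(F)(F)C1=CC[C@H]2CCCO[C@H]2O1`. At the saddle point the reacting atoms form a ring of six atoms, in the exo shape.

Before any number, a guess from the structures alone. The forecaster reasoned that the trifluoromethyl group pulls electron density out of the enone. It thought that the ring oxygen pushes density onto C2. To the forecaster this pairing should be among the reactive ones, so the climb was expected to be an easy one. For the reaction energy the forecaster argued that two pi bonds are traded for two sigma bonds, and it expected the loss of enone conjugation and the fused ring system to take something back. It thought that the new acetal centre would add stability.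

Now we need a convention: energies are given in electronic energy at ωB97M-V/def2-TZVP//B3LYP-D3(BJ)/def2-SVP in the gas phase, unless something else is named, and a barrier is counted from the separated molecules. For this saddle point we get a 17.4 kcal/mol barrier in electronic energy above the separated molecules at ωB97M-V/def2-TZVP//B3LYP-D3(BJ)/def2-SVP in the gas phase. On the height, the blind forecast of 15.0 kcal/mol for the barrier in electronic energy above the separated molecules at ωB97M-V/def2-TZVP//B3LYP-D3(BJ)/def2-SVP in the gas phase was 2.4 kcal/mol too low. The other side of the step lies at a reaction energy in electronic energy between the separate, relaxed molecules of the two sides at ωB97M-V/def2-TZVP//B3LYP-D3(BJ)/def2-SVP in the gas phase that comes to -37.6 kcal/mol. The blind forecast of -26.0 kcal/mol for the reaction energy in electronic energy between the separate, relaxed molecules of the two sides at ωB97M-V/def2-TZVP//B3LYP-D3(BJ)/def2-SVP in the gas phase was 11.6 kcal/mol too high.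

Next we walk through the kinds of energy. With the vibrational ground state included we write a 19.1 kcal/mol barrier in electronic energy with zero-point energy above the separated molecules at ωB97M-V/def2-TZVP//B3LYP-D3(BJ)/def2-SVP in the gas phase. The enthalpy of activation is the difference in heat content between saddle point and starting point, thermal energy included. Here it comes as an 18.4 kcal/mol barrier in enthalpy above the separated molecules at ωB97M-V/def2-TZVP//B3LYP-D3(BJ)/def2-SVP in the gas phase. The free energy is the next line on the board, with a 32.3 kcal/mol barrier in free energy (harmonic, 1 atm) above the separated molecules at ωB97M-V/def2-TZVP//B3LYP-D3(BJ)/def2-SVP in the gas phase. Treating the low modes differently, we have a 33.1 kcal/mol barrier in free energy (low modes after Grimme, 1 atm) above the separated molecules at ωB97M-V/def2-TZVP//B3LYP-D3(BJ)/def2-SVP in the gas phase. Changing the standard state as well leaves a 31.2 kcal/mol barrier in free energy (low modes after Grimme, 1 M) above the separated molecules at ωB97M-V/def2-TZVP//B3LYP-D3(BJ)/def2-SVP in the gas phase.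

Last, from where do we count? The two partners form a complex, and from there the same saddle point shows a 22.0 kcal/mol barrier in electronic energy above the complex of the two partners at ωB97M-V/def2-TZVP//B3LYP-D3(BJ)/def2-SVP in the gas phase. In free energy the complex as zero gives a 24.8 kcal/mol barrier in free energy (harmonic, 1 atm) above the complex of the two partners at ωB97M-V/def2-TZVP//B3LYP-D3(BJ)/def2-SVP in the gas phase.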